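`CN(C)C(=O)[C:8]([CH:7]=[CH2:4])=[CH2:6].FC[CH:5]=[O:1]`

The dimethylamide group sits on C8, the inner carbon of the diene, between the methylene end C6 and C7, which carries the methylene end C4. The fluoromethyl group sits on the aldehyde carbon C5, which bears O1. The reaction as drawn is `CN(C)C(=O)[C:8]([CH:7]=[CH2:4])=[CH2:6].FC[CH:5]=[O:1]>>CN(C)C(=O)[C:8]1=[CH:7][CH2:4][O:1][C@H:5](CF)[CH2:6]1`.

As drawn, from left to right, this step is a hetero-Diels-Alder reaction of a diene with a heterodienophile.

Which bonds must change? Two bonds form, C6-C5 and C4-O1. C8-C7 rises to a double bond; C6-C8 drops to a single bond, C7-C4 drops to a single bond and C5-O1 drops to a single bond. The drawn product holds a ring of six atoms: C8, C7, C4, O1, C5 and C6.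

How hard should this step be, judged from the structures alone? The forecaster reasoned that the amide on C8 would pull electron density out of the diene. It reasoned that aldehydes should react fastest with electron-rich dienes. The forecaster expected neither partner to offer a pairing that would lower the barrier strongly.

How far downhill should the step run? The forecaster reasoned that two pi bonds would give way to two new sigma bonds. It expected a smaller gain than an all-carbon cycloaddition would bring, since a carbonyl pi bond should be strong. The forecaster thought the surviving alkene would stay conjugated with the amide and partly offset the lost conjugation of the diene.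

Here the level is ωB97M-V/def2-TZVP//B3LYP-D3(BJ)/def2-SVP in the gas phase, energies are told in electronic energy and a barrier is measured from the separated molecules, save where something else is named.

How high is the saddle point? This endo path has a barrier that comes to 19.8 kcal/mol in electronic energy above the separated molecules at ωB97M-V/def2-TZVP//B3LYP-D3(BJ)/def2-SVP in the gas phase. The blind forecast of 27.0 kcal/mol for the barrier in electronic energy above the separated molecules at ωB97M-V/def2-TZVP//B3LYP-D3(BJ)/def2-SVP in the gas phase lies 7.2 kcal/mol over the calculated value.

What becomes of that number in other kinds of energy? Zero-point energy is the vibrational energy that a molecule keeps even in its lowest state. With that term included, the calculation has a barrier that comes to 22.6 kcal/mol in electronic energy with zero-point energy above the separated molecules at ωB97M-V/def2-TZVP//B3LYP-D3(BJ)/def2-SVP in the gas phase. The next kind brings a barrier that comes to 21.3 kcal/mol in enthalpy above the separated molecules at ωB97M-V/def2-TZVP//B3LYP-D3(BJ)/def2-SVP in the gas phase. Free energy then gives a barrier that comes to 36.7 kcal/mol in free energy (harmonic, 1 atm) above the separated molecules at ωB97M-V/def2-TZVP//B3LYP-D3(BJ)/def2-SVP in the gas phase. Handling the low modes after Grimme yields a barrier that comes to 36.9 kcal/mol in free energy (low modes after Grimme, 1 atm) above the separated molecules at ωB97M-V/def2-TZVP//B3LYP-D3(BJ)/def2-SVP in the gas phase. A change of standard state brings a barrier that comes to 34.8 kcal/mol in free energy (harmonic, 1 M) above the separated molecules at ωB97M-V/def2-TZVP//B3LYP-D3(BJ)/def2-SVP in the gas phase, and with the Grimme treatment a barrier that comes to 35.0 kcal/mol in free energy (low modes after Grimme, 1 M) above the separated molecules at ωB97M-V/def2-TZVP//B3LYP-D3(BJ)/def2-SVP in the gas phase.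

What do other levels make of the same geometries? With the saddle point and the minima on both sides kept as optimised at B3LYP-D3(BJ)/def2-SVP, the barrier in electronic energy above the separated molecules in the gas phase comes to 12.2 kcal/mol at B3LYP-D3(BJ)/def2-SVP, 19.3 kcal/mol at B3LYP/6-31G(d), 10.4 kcal/mol at PBE0-D3(BJ)/def2-SVP, 21.6 kcal/mol at ωB97X-D/def2-TZVP and 19.8 kcal/mol at ωB97M-V/def2-TZVP. Taken one at a time, from B3LYP-D3(BJ)/def2-SVP to B3LYP/6-31G(d)//B3LYP-D3(BJ)/def2-SVP the barrier, counted from the separated molecules, rises by 7.1 kcal/mol; both barriers are in electronic energy in the gas phase. Next, from B3LYP-D3(BJ)/def2-SVP to PBE0-D3(BJ)/def2-SVP//B3LYP-D3(BJ)/def2-SVP the barrier, counted from the separated molecules, falls by 1.8 kcal/mol; both barriers are in electronic energy in the gas phase. Then from B3LYP-D3(BJ)/def2-SVP to ωB97X-D/def2-TZVP//B3LYP-D3(BJ)/def2-SVP the barrier, counted from the separated molecules, rises by 9.4 kcal/mol; both barriers are in electronic energy in the gas phase.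

Solvent comes last. At B3LYP-D3(BJ)/def2-SVP, in electronic energy, a conductor-like polarizable continuum model of acetonitrile in place of the gas phase raises the barrier, counted from the separated molecules, by 2.1 kcal/mol. Alongside it, at B3LYP-D3(BJ)/def2-SVP, in electronic energy, the SMD (solvation model based on density) continuum model of acetonitrile in place of the gas phase raises the barrier, counted from the separated molecules, by 1.5 kcal/mol. Then, at B3LYP-D3(BJ)/def2-SVP, in electronic energy, a conductor-like polarizable continuum model of toluene in place of the gas phase raises the barrier, counted from the separated molecules, by 1.2 kcal/mol. Last, at B3LYP-D3(BJ)/def2-SVP, in electronic energy, the SMD (solvation model based on density) continuum model of toluene in place of the gas phase moves the barrier, counted from the separated molecules, by 0.9 kcal/mol: the two values count as about the same.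

Where does the step lead? The path closes with a reaction energy of -24.7 kcal/mol in electronic energy between the minima at the two ends of the path at ωB97M-V/def2-TZVP//B3LYP-D3(BJ)/def2-SVP in the gas phase. Beside that stands a reaction energy of -22.4 kcal/mol in electronic energy between the minima at the two ends of the path at B3LYP-D3(BJ)/def2-SVP in the gas phase. The step also has a reaction energy of -30.5 kcal/mol in electronic energy between the separate, relaxed molecules of the two sides at ωB97M-V/def2-TZVP//B3LYP-D3(BJ)/def2-SVP in the gas phase. The blind forecast of -17.0 kcal/mol for the reaction energy in electronic energy between the separate, relaxed molecules of the two sides at ωB97M-V/def2-TZVP//B3LYP-D3(BJ)/def2-SVP in the gas phase lies 13.5 kcal/mol over the calculated value.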